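Bonds to track in `C1CC[Se:2]C1.Clc1ccc([C:8](=[O:1])[O:5][OH:7])cc1>>C1CC[Se:2](=[O:7])C1.Clc1ccc([C:8]([OH:1])=[O:5])cc1`: Se2-O7 forms, H7-O1 forms, O7-H7 breaks and O7-O5 breaks. The step drawn here, read from left to right, is an oxidation of a selenide to the selenoxide by a peracid.

Now the structures. The selenide is a five-membered ring with selenium in it, and it carries no other group. The peracid is a benzene ring with chlorine opposite the carbon that bears the peroxy acid group. C8 holds O1 as its carbonyl oxygen and O5 as the link to O7, and H7 is bonded to O7. O7 leaves the peracid and ends on Se2 as the selenoxide oxygen. H7 has to travel from O7 to O1, so the hydrogen ends up on what was the carbonyl oxygen. At C8 the two oxygens swap roles: O5-C8 rises to a double bond, and C8-O1 drops to a single bond.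

Open questions for later me: how high is this step? And what does "the barrier" mean, when one saddle point can be quoted in several kinds of energy? Where does each kind place it?

Read every energy as electronic energy at ωB97M-V/def2-TZVP on geometries from B3LYP-D3(BJ)/def2-SVP in the gas phase unless the sentence names something else, and every barrier as measured from the separated molecules. On that footing, the calculation gives the step a barrier above the separated molecules, in electronic energy at ωB97M-V/def2-TZVP//B3LYP-D3(BJ)/def2-SVP in the gas phase that comes to 10.0 kcal/mol.

Now walk through the kinds of energy. Zero-point energy comes next, and the step then carries a barrier above the separated molecules, in electronic energy with zero-point energy at ωB97M-V/def2-TZVP//B3LYP-D3(BJ)/def2-SVP in the gas phase that comes to 9.6 kcal/mol. Enthalpy is the following kind, and here the saddle point has a barrier above the separated molecules, in enthalpy at ωB97M-V/def2-TZVP//B3LYP-D3(BJ)/def2-SVP in the gas phase that comes to 9.9 kcal/mol.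

The free energy of activation is the difference in Gibbs free energy between the saddle point and the starting molecules at a given temperature and standard state.

The harmonic treatment gives a barrier above the separated molecules, in free energy (harmonic, 1 atm) at ωB97M-V/def2-TZVP//B3LYP-D3(BJ)/def2-SVP in the gas phase that comes to 19.7 kcal/mol. Counted as a shift, the barrier, counted from the separated molecules, rises by 9.7 kcal/mol when free energy (harmonic, 1 atm) takes the place of electronic energy at B3LYP-D3(BJ)/def2-SVP in the gas phase. The treatment of the low modes is the next choice, and it brings a barrier above the separated molecules, in free energy (low modes after Grimme, 1 atm) at ωB97M-V/def2-TZVP//B3LYP-D3(BJ)/def2-SVP in the gas phase that comes to 22.0 kcal/mol.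

The standard state is the last choice. On the harmonic side, the step has a barrier above the separated molecules, in free energy (harmonic, 1 M) at ωB97M-V/def2-TZVP//B3LYP-D3(BJ)/def2-SVP in the gas phase that comes to 17.8 kcal/mol. On the side of the low modes, it has a barrier above the separated molecules, in free energy (low modes after Grimme, 1 M) at ωB97M-V/def2-TZVP//B3LYP-D3(BJ)/def2-SVP in the gas phase that comes to 20.1 kcal/mol.

Now where the step leads. The step has a reaction energy between the minima at the two ends of the path, in electronic energy at ωB97M-V/def2-TZVP//B3LYP-D3(BJ)/def2-SVP in the gas phase that comes to -42.4 kcal/mol. The path also has a reaction energy between the minima at the two ends of the path, in electronic energy at B3LYP-D3(BJ)/def2-SVP in the gas phase that comes to -38.8 kcal/mol.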